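The bonds to be made and broken are named by the atom labels of the reaction as drawn, `Br[CH2:3][C:6]([CH:4]=[N+:1]=[N-:9])=[O:8]>>[N:9]#[N:1].Br[CH2:3][CH:4]=[C:6]=[O:8]`. As drawn, from left to right, this step is a Wolff rearrangement. One bond forms, C3-C4, and two break, C3-C6 and C4-N1. The single molecule on the left, `[N-:9]=[N+:1]=[CH:4][C:6](=[O:8])[CH2:3]Br`, is a diazo ketone: the carbonyl carbon C6 is bonded to the bromomethyl carbon C3 and to the diazo carbon C4. The diazo unit on C4 has a formal positive charge on N1 and a formal negative charge on N9. Two molecules stand on the right. One is dinitrogen, `[N:9]#[N:1]`, made up of N1 and N9 alone; N1-N9 rises to a triple bond, and neither atom carries a formal charge. The other is the ketene `[O:8]=[C:6]=[CH:4][CH2:3]Br`, in which C6-C4 rises to a double bond. The three-carbon chain has C6 in its middle on the left and C4 in its middle on the right. Throughout this class one molecule becomes two; a single level serves throughout, B3LYP-D3(BJ)/def2-SVP in the gas phase, for geometries and harmonic frequencies too; both reaction energies are differences between the separate, relaxed molecules of the two sides, product side less reactant side; free energies are for ideal gases at 298.15 K, each species at 1 atm. This step's reaction energy: -24.3 kcal/mol in electronic energy, -36.1 kcal/mol in free energy; the correction is -11.8 kcal/mol. The entropy term alone comes to -10.2 kcal/mol: two molecules move and turn freely where one did, and what was vibration is now free motion; zero-point energy and thermal enthalpy make up the other -1.6 kcal/mol of the correction. Class aside, over 8,144 computed steps in which one molecule becomes two, none larger than 24 non-hydrogen atoms, -15.1 kcal/mol is the median correction, and from -17.1 kcal/mol to -13.3 kcal/mol lie four in five; a step of an unknown class can go by this: take 15.1 kcal/mol off its electronic reaction energy, give or take 2.0 kcal/mol. That margin comes from the steps counted, most of which lose a small molecule, and does not hold for every class: many steps that split a molecule take off about 18 kcal/mol. In this one class 110 steps are counted: median correction -12.7 kcal/mol, four fifths of them between -13.3 kcal/mol and -12.1 kcal/mol; this step's own correction lies over that range. Knowing the class sharpens the estimate: take 12.7 kcal/mol off the electronic reaction energy of a further step to reach the one in free energy, margin 0.6 kcal/mol, as far as that range reaches from the median; the two margins come from how far the corrections scatter; the error of the level itself is in neither. For this step the count of molecules alone leads to -39.4 kcal/mol, the calculation to -36.1 kcal/mol: a gap of 3.3 kcal/mol, outside the count's margin of 2.0 kcal/mol. By the class's rule the estimate is -24.3 kcal/mol less 12.7 kcal/mol, or -37.0 kcal/mol: a gap of 0.9 kcal/mol to the computed -36.1 kcal/mol, outside that rule's margin of 0.6 kcal/mol; on this step the class's rule is the closer of the two. B3LYP-D3(BJ)/def2-SVP puts this step's electronic reaction energy too high: on the same geometries ωB97M-V/def2-TZVP gives -34.8 kcal/mol.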